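How far along its path does the saddle point of this step lie, and where does that place the step among the other steps of its class?

The groups at the reacting atoms can be read off the reaction as drawn: `C/[N+:5]([CH2-:2])=[CH:6]/C#N.CN(C)[CH:1]=[CH2:3]>>CN(C)[C@@H:1]1[C@@H:6](C#N)[N:5](C)[CH2:2][CH2:3]1`. In the first reactant, `[CH2-:2]/[N+:5](C)=[CH:6]\C#N`, N5 carries a formal positive charge and a methyl group, and it stands between two reacting carbons: C2 on one side and C6 on the other, with a double bond drawn to C6. C2 is a methylene end with a formal negative charge, and apart from its two hydrogens it is attached to N5 alone. C6 holds one hydrogen and the cyano group, so the cyano group sits directly on a reacting atom. In the second reactant, `[CH2:3]=[CH:1]N(C)C`, C1 and C3 are the two carbons of the double bond. C1 holds one hydrogen and the dimethylamino group, whose nitrogen is attached directly to C1. C3 is a methylene end with no substituent.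

As drawn, from left to right, this step is a 1,3-dipolar cycloaddition of an azomethine ylide to an alkene.

Two bonds form. C6-C1 is one new bond, and it joins the carbon with the cyano group to the carbon with the dimethylamino group. C2-C3 is the other new bond, and it joins the two methylene ends. Both form in the same step. C1-C3 drops to a single bond, and so does N5-C6. C2-N5 is drawn as a single bond on both sides of the arrow. No bond breaks as drawn. The product, `CN(C)[C@H:1]1[CH2:3][CH2:2][N:5](C)[C@@H:6]1C#N`, is a five-membered ring with one nitrogen. Going round it from N5, the atoms run C6, C1, C3, C2 and back to N5. N5 is neutral there and keeps its methyl group. C6 keeps the cyano group, C1 keeps the dimethylamino group, and each still holds one hydrogen. C2 and C3 are now two neighbouring methylene groups. C1 and C6 are stereocentres in the product as drawn. The saddle point that connects these structures has the endo shape.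

Counted from the complex of the two partners, the energies are electronic, at B3LYP-D3(BJ)/def2-SVP in the gas phase; how far a bond has come is measured by the share made of its change in Wiberg bond order from end to end of the path. This step's barrier is 7.1 kcal/mol and its reaction energy -40.9 kcal/mol. The saddle point in numbers: C6-C1 2.87 Å (bond order 0.15) and C2-C3 2.14 Å (bond order 0.41). There the two forming bonds have come 28% of their way on the mean; in its class, 258 steps computed alike, the median is 27% and eight of ten lie between 20% and 30%: this step lies inside that span. Of these steps the half with a reaction energy of -43.0 kcal/mol or under has its saddle points at a median of 26%, the other half at 27%: within a point of each other: in this class the two halves do not part; this step is of the less downhill half. Its class beside two others computed alike, in the order of their median reaction energies; each gives that median and the median of how far the bonds have come at the saddle points: this step's class, 258 steps: -43.0 kcal/mol, 27%; a 1,3-dipolar cycloaddition of an azide to an alkene, 434 steps: -21.0 kcal/mol, 35%; a 1,5-shift of an acyl group between the two oxygens of an enol ester of a 1,3-dicarbonyl compound, 73 steps: +0.3 kcal/mol, 50%. Within 7 points of the median of this step's class: there lie eight of ten or more of its steps, and so much a next step of the class has to allow for. For steps of this kind the more reliable ωB97M-V/def2-TZVP puts the reaction energy about 9 kcal/mol lower than B3LYP-D3(BJ)/def2-SVP does, which would make it about -50 kcal/mol for this step. At ωB97M-V/def2-TZVP the median reaction energy for this step's class would be about -52 kcal/mol in place of -43.0 kcal/mol.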